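Which groups sit at the reacting atoms? The reaction as drawn is `C[C:7](=[CH2:8])[CH2:1][O:2][S@:3](=O)c1ccccc1>>C[C:7]([CH2:8][S:3](=O)(c1ccccc1)=[O:2])=[CH2:1]`.

The step drawn here, read from left to right, is a [2,3] rearrangement of an allyl sulfinate to an allyl sulfone.

In the reactant, S3 bears a phenyl group, a doubly bonded oxygen and the singly bonded O2, and it is a stereocentre as drawn. O2 links S3 to the methylene C1. C1 stands on C7, which bears a methyl group and a double bond to the terminal methylene C8.

Which bonds change? C8-S3 forms and C1-O2 breaks. C7-C1 rises to a double bond, C8-C7 drops to a single bond, and O2-S3 rises to a double bond.

What is new in the product? S3 now bears two doubly bonded oxygens, the phenyl group and C8, and C1 is the terminal methylene on C7.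

Which atoms make up the ring at the saddle point? C1, O2, S3, C8 and C7 form a ring of five atoms there.

B3LYP-D3(BJ)/def2-SVP, gas phase, for energies, geometries and harmonic frequencies alike; in this class one molecule passes through the saddle point, and both barriers count from the reactant at its lowest located minimum.

A barrier with zero-point energy is the electronic barrier plus the change in the energy that vibrations retain at absolute zero.

For this step the calculation gives 36.8 kcal/mol in electronic energy and 35.4 kcal/mol with zero-point energy: its correction is -1.4 kcal/mol.

A median correction of -1.2 kcal/mol comes from 98 counted steps of the class; the range -1.5 kcal/mol to -0.9 kcal/mol covers four of five; the step told here lies inside that range.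

An estimate for a further step of the class: its electronic barrier with 1.2 kcal/mol taken off, give or take 0.3 kcal/mol; at least four counted steps in five bear that out.

Here: 36.8 kcal/mol less 1.2 kcal/mol leaves 35.6 kcal/mol, against 35.4 kcal/mol computed: 0.2 kcal/mol apart, inside the margin.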